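Groups on the reacting atoms, straight from the drawing: `N[C@H:2]([N:3]=[C:8]=O)[C:5](=O)O>>N/[CH:2]=[N:3]/[C:8](=O)[C:5](=O)O`. By its class are meant the steps of two public data sets, computed anew, that share its pattern of bonds formed, broken and changed in order between the same elements. The reactant is a small open-chain molecule built around C2, a stereocentre as drawn, carrying four different things: a hydrogen, an amino group, N3 of an isocyanate group, and C5, the carbon of a carboxylic acid group. Both nitrogens of the reactant sit on C2. N3 has a single bond to C2 and a double bond to C8, and C8 has a double bond to its oxygen and carries nothing else. C5 bears a carbonyl oxygen and a hydroxyl group, and its one bond to the rest of the molecule is the bond to C2. Counting along the chain, C5 lies three bonds from C8, by way of C2 and N3. Neither drawing has a formal charge, and neither contains a ring. Reactant and product are isomers: one molecule goes in and one comes out, with the same atoms. In this step C2-C5 breaks and C5-C8 forms, so the carboxylic acid group passes from C2 to C8, with its carbonyl oxygen and hydroxyl group still on C5. C2-N3 rises to a double bond and N3-C8 drops to a single bond. In the product, C2 bears its hydrogen, its amino group and the double bond to N3, and it is no longer a stereocentre. C8 is now a carbonyl carbon bonded to N3 and C5, which puts two carbonyl groups side by side. At the saddle point, C2, N3, C8 and C5 form a ring of four atoms. Gas phase, electronic energies, barriers from the minimum at the reactant end of the path; the geometries come from B3LYP-D3(BJ)/def2-SVP. The barrier of this step: 61.2 kcal/mol at M06-2X/def2-TZVP; 59.6 kcal/mol at ωB97M-V/def2-TZVP; the move, -1.6 kcal/mol. Among the 135 steps of its class computed alike the median move is +0.7 kcal/mol; between -1.7 kcal/mol and +2.5 kcal/mol lie eight of ten: this step lies inside that span. A next step of this class computed alike: its barrier at M06-2X/def2-TZVP plus the class's median, give or take 2.4 kcal/mol, is what to expect at ωB97M-V/def2-TZVP: it held in eight of ten or more of these steps. For this step too the sum came within the allowance: 61.9 kcal/mol, 2.3 kcal/mol from its barrier at ωB97M-V/def2-TZVP; with nothing added the two barriers lie 1.6 kcal/mol apart; this step is itself among the 135 steps counted.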